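`COC(OC)[C@:6](C)([CH2:4][CH:9]=[CH2:5])[CH:2]=[CH2:8]>>COC(OC)/[C:6](C)=[CH:2]\[CH2:8][CH2:5][CH:9]=[CH2:4]`

`CCC(=O)[C@:6](C)([CH2:4][CH:9]=[CH2:5])[CH:2]=[CH2:8]>>CCC(=O)/[C:6](C)=[CH:2]\[CH2:8][CH2:5][CH:9]=[CH2:4]`

The pair shown is made of two reactions of a single class: from left to right as drawn, a Cope rearrangement each time.

One group separates the two: the dimethoxymethyl member has a dimethoxymethyl group where the propanoyl member has a propanoyl group. The first is a carbon bearing one hydrogen and two methoxy groups; the second is a ketone carbonyl carbon bearing an ethyl group. Left-hand side, each member: an open-chain diene with C6 as a stereocentre, bonded to the varied group, a methyl group, an allyl arm through C4 and a vinyl arm through C2. Right-hand side, each member: another open-chain diene, with C6 now a double-bond carbon and a chain of two methylene carbons, C8 and C5, in the middle. The bond changes are the same in both members. On the right-hand side, the new C5-C8 bond forms, C9-C4 rises to a double bond, and C6-C2 rises to a double bond. The C4-C6 bond breaks, C5-C9 drops to a single bond, and C2-C8 drops to a single bond. The varied group is attached directly to an atom whose bonds change: on the left-hand side to C6 of the C4-C6 bond that is lost, on the right-hand side to C6 of the C6-C2 double bond.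

Only the level changes; the reaction energies stay electronic and in the gas phase; reaction energies are ranked with their signs, the more negative being the lower, and not ranked at 1.0 kcal/mol or less apart; one definition serves both members: right-hand side less left-hand side, taken between the reactant and the product, each at its lowest located minimum; the four numbers rest on the structures optimised at B3LYP-D3(BJ)/def2-SVP.

The dimethoxymethyl member has a reaction energy of -2.0 kcal/mol at B3LYP-D3(BJ)/def2-SVP, the propanoyl member one of -4.6 kcal/mol, so that the propanoyl member lies 2.6 kcal/mol lower.

For the reaction energy at B3LYP-D3(BJ)/def2-TZVP the calculation returns -2.0 kcal/mol for the dimethoxymethyl member and -3.8 kcal/mol for the propanoyl member; the propanoyl member's reaction energy is the lower of the two, by 1.8 kcal/mol.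

The difference, the propanoyl member's reaction energy less the dimethoxymethyl member's, is what a formal exchange would cost or give: the propanoyl member's reaction forwards together with the dimethoxymethyl member's backwards.

As the level changes, the dimethoxymethyl member's reaction energy shifts by 0.0 kcal/mol, the propanoyl member's by +0.8 kcal/mol; the difference reads -2.6 kcal/mol at B3LYP-D3(BJ)/def2-SVP and -1.8 kcal/mol at B3LYP-D3(BJ)/def2-TZVP and so changes by 0.8 kcal/mol.

Within the class (249 counted pairs from 192 reactions), 0.5 kcal/mol is the median size of a difference's change, 0.5 kcal/mol that of a reaction energy's shift; in eight pairs out of ten the change is 0.9 kcal/mol or less; a lower member can be named at B3LYP-D3(BJ)/def2-SVP in 184 pairs: at B3LYP-D3(BJ)/def2-TZVP the same member is lower in 166, the other in none, and the call is too close in 18; this pair was itself counted.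

In the case of one more pair from this class, the difference at B3LYP-D3(BJ)/def2-TZVP can be put equal to the one at B3LYP-D3(BJ)/def2-SVP, a rule that is off by 0.9 kcal/mol or less eight times out of ten; in 166 of the 184 ranked pairs the lower member stays the same; for a single reaction energy the median shift, 0.5 kcal/mol, is not above the 0.5 kcal/mol by which a difference changes; the counts compare one setting with the other and give no verdict on either level.

The rule, applied to this pair, misses by 0.8 kcal/mol, within the 0.9 kcal/mol allowed; the propanoyl member stays the lower member, at B3LYP-D3(BJ)/def2-SVP and at B3LYP-D3(BJ)/def2-TZVP.

How often such an estimate holds was counted on some computed cases of the class; for further cases it may hold less often.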